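The forecaster's first thought on seeing `C[C:3]1=[C:8](c2ccc(F)cc2)[CH2:9][O:4][S@@:1](=O)[CH2:5]1>>C[C:3]([C:8](c1ccc(F)cc1)=[CH2:9])=[CH2:5].O=[S:1]=[O:4]` concerned the six-membered ring on the left, which holds S1, O4, C9, C8, C3 and C5. The step drawn here, read from left to right, is a retro-hetero-Diels-Alder loss of sulfur dioxide from a sultine to a diene. The drawn structures fix the bookkeeping. C5-S1 and C9-O4 break, and S1 departs with O4 and its second oxygen as sulfur dioxide. C3-C8 drops to a single bond, while C5-C3 and C8-C9 each rise to a double bond, so C5 and C9 become the two methylene ends of the diene. O4-S1 rises to a double bond. C3 carries a methyl group and C8 carries a fluorophenyl group.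

The forecaster reasoned that both groups should help the step. It expected the aryl ring to conjugate with the new C8-C9 double bond. The methyl group would donate to the new C5-C3 double bond. The forecaster judged sulfur dioxide to be an excellent leaving fragment. The forecaster mistakenly credited the transition state with a gain in translational and rotational freedom, which comes only once the fragments separate, and so expected the free-energy barrier to lie below the electronic one. The forecaster concluded that the step would be thermally accessible but not spontaneous. For the geometry, the forecaster reasoned that C9-O4 would be the more polar bond and would stretch substantially. It expected the longer, softer C5-S1 to stretch further in absolute terms. The forecaster concluded that the transition state would lie in the middle of the path, with both bonds partly broken and the diene partly formed.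

The height of the climb is the first question for the calculation. Barriers are counted from the reactant at its lowest located minimum; unless something else is named they are given in free energy (low modes after Grimme, 1 atm), in the gas phase, at B3LYP-D3(BJ)/def2-TZVP//B3LYP-D3(BJ)/def2-SVP. For the climb itself, the barrier in free energy (low modes after Grimme, 1 atm) above the reactant at its lowest located minimum in the gas phase, always with the saddle point and the minima on both sides as optimised at B3LYP-D3(BJ)/def2-SVP, comes to 16.5 kcal/mol at B3LYP-D3(BJ)/def2-SVP, 17.9 kcal/mol at B3LYP/6-31G(d), 23.9 kcal/mol at M06-2X/6-311+G(d,p), 19.0 kcal/mol at PBE0-D3(BJ)/def2-TZVP and 13.0 kcal/mol at B3LYP-D3(BJ)/def2-TZVP. The blind forecast of 25.0 kcal/mol for the barrier in free energy (low modes after Grimme, 1 atm) above the reactant at its lowest located minimum at B3LYP-D3(BJ)/def2-TZVP//B3LYP-D3(BJ)/def2-SVP in the gas phase came out 12.0 kcal/mol too high. For the step as a whole, the calculation gives a reaction energy of -9.6 kcal/mol in free energy (low modes after Grimme, 1 atm) between the separate, relaxed molecules of the two sides at B3LYP-D3(BJ)/def2-TZVP//B3LYP-D3(BJ)/def2-SVP in the gas phase. The medium is the next question. Going from the gas phase to the SMD (solvation model based on density) continuum model of acetonitrile at B3LYP-D3(BJ)/def2-SVP, in electronic energy, moves the barrier, counted from the reactant at its lowest located minimum, by 0.9 kcal/mol, which counts as about the same. Going from the gas phase to the SMD (solvation model based on density) continuum model of toluene at B3LYP-D3(BJ)/def2-SVP, in electronic energy, moves the barrier, counted from the reactant at its lowest located minimum, by 0.9 kcal/mol, which counts as about the same. As for the course of the reaction, the path has a single stage.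

The geometry begins with the carbon-sulfur bond, which shows a C5-S1 distance of 1.88 Å at the reactant end of the path and a C5-S1 distance of 2.21 Å at the transition state. The forecast of 2.35 Å for C5-S1 came out 0.14 Å too long, which counts as a hit. The carbon-oxygen bond supplies the second pair of distances, a C9-O4 distance of 1.45 Å at the reactant end of the path and a C9-O4 distance of 2.00 Å at the transition state. The forecast of 2.05 Å for C9-O4 came out 0.05 Å too long, which counts as a hit. The guess that C5-S1 would stretch further did not hold: it remains the longer bond, but C9-O4 lengthens more.

The electronic picture needs its convention: bond orders are Wiberg bond orders in the IAO basis and charges are IAO charges, at B3LYP-D3(BJ)/def2-SVP. The sulfur atom has a charge of 1.25 e on S1 at the reactant end of the path and a charge of 1.27 e on S1 at the transition state. The ring oxygen carries a charge of -0.57 e on O4 at the reactant end of the path and a charge of -0.70 e on O4 at the transition state. The carbon bound to sulfur has a charge of -0.40 e on C5 at the reactant end of the path and a charge of -0.35 e on C5 at the transition state. The carbon bound to oxygen has a charge of -0.06 e on C9 at the reactant end of the path and a charge of -0.12 e on C9 at the transition state.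

The two breaking bonds carry a bond order of 0.46 for C5-S1 and a bond order of 0.38 for C9-O4. Within the carbon framework the optimised structure has a bond order of 1.32 for C5-C3, a bond order of 1.42 for C8-C9 and a bond order of 1.38 for C3-C8. The link between sulfur and the ring oxygen shows a bond order of 1.11 for O4-S1. Progress along the path can be read bond by bond: C5-S1 has covered 48% of the way to its product bond order, and C9-O4 has covered 59% of the way to its product bond order. The two breaking bonds have made 54% of their change in bond order on average, and the structure has a synchronicity of 0.90 at the transition state. The blind forecast that the transition state would be central holds: the saddle point is central.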